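Start with the two dienes as drawn, `C[C:9]1=[CH:5][CH:6]=[CH:3]C1` and `COC(=O)[C:9]1=[CH:5][CH:6]=[CH:3]C1`. Each is a five-membered ring, and each meets the same aldehyde, acetaldehyde, `C[CH:4]=[O:1]`. The methyl member carries a methyl group on C9, and the methoxycarbonyl member carries an ester group on that same carbon. Nothing else in the pair differs. C9 is one end of the diene, and C3 is the other end. The group therefore stands directly on an atom that gains a bond. O1 of the aldehyde closes onto C9, and C4 of the aldehyde closes onto C3. The two bonds that form are C9-O1 and C3-C4, while the carbonyl bond C4-O1 and the diene bonds C9-C5 and C3-C6 drop to single bonds and C5-C6 rises to a double bond. The reacting atoms form a ring of six atoms, and both transition states are endo.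

The forecaster reasoned that acetaldehyde would act as the electrophilic partner and that the reaction would go fastest with a diene rich in electrons. The methyl group on C9 should enrich the diene mildly and should do so most at C3, which would attack C4. The ester group would pull electron density out of the diene and would leave the two partners poorly paired in polarity. The forecaster argued that the ester's conjugation with the diene would be partly lost at the transition state. The forecaster concluded that the methyl member would have the lower barrier and guessed a size for the gap.

Unless something else is named, an energy here is an electronic energy at ωB97M-V/def2-TZVP on geometries from B3LYP-D3(BJ)/def2-SVP in the gas phase, and a barrier is counted from the separated molecules. The blind forecast that the methyl member would have the lower barrier holds: the barrier in electronic energy above the separated molecules at ωB97M-V/def2-TZVP//B3LYP-D3(BJ)/def2-SVP in the gas phase for the methoxycarbonyl member, 24.0 kcal/mol, is higher than that for the methyl member, 18.3 kcal/mol. As for the size of the gap, the blind forecast of 3.0 kcal/mol for the gap by which the methyl member would lie below the other, both barriers taken in electronic energy above the separated molecules at ωB97M-V/def2-TZVP//B3LYP-D3(BJ)/def2-SVP in the gas phase, came out 2.7 kcal/mol too small. In the calculation, the barrier in electronic energy above the separated molecules at ωB97M-V/def2-TZVP//B3LYP-D3(BJ)/def2-SVP in the gas phase of the methoxycarbonyl member lies 5.7 kcal/mol above that of the methyl member.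

Now the two transition states, bond by bond. Bond orders are Wiberg bond orders in the IAO basis and charges are IAO charges, at B3LYP-D3(BJ)/def2-SVP. The group sits on C9. The new bond at that carbon is the one to watch, with C3-C4 beside it. C3-C4 is further along than C9-O1 at the transition state of the methyl member. With the other group on the ring, at the transition state of the methoxycarbonyl member, C9-O1 is less advanced than C3-C4.

Next come the atoms of that new bond. At the carbon end, the charge on C9 at the transition state of the methyl member, 0.17 e, is more positive than that at the transition state of the methoxycarbonyl member, 0.09 e. At the oxygen end, the methyl member shows -0.49 e on O1 at the transition state of the methyl member. The methoxycarbonyl member shows -0.47 e on O1 at the transition state of the methoxycarbonyl member. For the remaining measures, the two members are about the same in the mean share of their change in bond order that the two forming bonds have made, the charge on C3, the charge on C4 and the synchronicity, all at the transition state. In the calculation, the transition state is central in both members.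

The step ends in the bicyclic products, `C[C@H]1O[C@@]2(C)C=C[C@@H]1C2` and `COC(=O)[C@@]12C=C[C@@H](C1)[C@H](C)O2`. On the energy of that final step, the reaction energy in electronic energy between the separate, relaxed molecules of the two sides at ωB97M-V/def2-TZVP//B3LYP-D3(BJ)/def2-SVP in the gas phase for the methoxycarbonyl member, -6.2 kcal/mol, is higher than that for the methyl member, -13.0 kcal/mol. Back to the barriers once more, the barrier in electronic energy above the separated molecules at B3LYP-D3(BJ)/def2-SVP in the gas phase for the methoxycarbonyl member, 21.0 kcal/mol, is higher than that for the methyl member, 15.0 kcal/mol.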